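How far can the median of a class stand in for one reaction that belongs to it? The case at hand is a rearrangement of one molecule, `C[C:6](=[O:5])[N:2](O)[C:7](N)=O>>C/[C:6]([O:5][C:7](N)=O)=[N:2]\O`. In the reactant `C[C:6](=[O:5])[N:2](O)[C:7](N)=O`, the nitrogen N2 carries three substituents: a hydroxy group, the acetyl carbon C6 with its doubly bonded oxygen O5, and the carbamoyl carbon C7. In the product `C/[C:6]([O:5][C:7](N)=O)=[N:2]\O`, C7 sits on O5, and N2 keeps only C6 and its hydroxy group. Read off the drawings, C7-O5 forms and C7-N2 breaks. In the same step C6-N2 rises to a double bond, while C6-O5 drops to a single bond. The carbamoyl group thus migrates from nitrogen to oxygen across C6, and the reacting atoms N2, C6, O5 and C7 form a ring of four atoms at the transition state.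

To which set of reactions does this one belong, and over how many is that set counted? What makes these reactions one class: C7-O5 forms, C7-N2 breaks, and C6-N2 and C6-O5 change their bond order; one reactant molecule; the RGD1 data set, computed anew at B3LYP-D3(BJ)/def2-SVP. Nothing else is shared by rule. The numbers of the class are counted over the 41 reactions of this class from the RGD1 data set that we have computed anew, each with a path of our own that joins its two ends.

Geometry comes next. How long are the two bonds of the migrating carbon at the saddle points of the set? The collected saddle points have a median C7-O5 length of 1.79 Å at the transition states of the class, with a 90th-percentile C7-O5 length of 2.01 Å. For the breaking bond the spread is marked by a 10th-percentile C7-N2 length of 1.72 Å. What do these statistics give for the present molecule when it is itself left out? For the forming bond, the class card's estimate of 1.78 Å for C7-O5 at the transition state, made without this reaction, came out 0.07 Å too short. For the breaking bond, the class card's estimate of 1.92 Å for C7-N2 at the transition state, made without this reaction, came out 0.01 Å too short. The optimised saddle point of this reaction itself has lengths of 1.85 Å for C7-O5 and 1.93 Å for C7-N2 at the transition state. Which of the two bonds has come further at that point? A word on the measure of bonding: by bond order is meant the Wiberg bond order in the IAO basis, at B3LYP-D3(BJ)/def2-SVP. On that measure, at the transition state, C7-O5 is less advanced than C7-N2. As for its place along the path, the saddle point is central.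

Now the energies, which need a convention: the level is ωB97M-V/def2-TZVP//B3LYP-D3(BJ)/def2-SVP in the gas phase and the energies are given in electronic energy, unless something else is named; a barrier is counted from the minimum at the reactant end of the path. The anchor is the middle value of the set, a median barrier of the class of 54.4 kcal/mol in electronic energy above the minimum at the reactant end of the path. The upper end of the distribution is marked by a 90th-percentile barrier of the class of 64.8 kcal/mol. How does a value taken from the other members serve for this molecule? In the comparison, the class card's estimate of 54.8 kcal/mol for the barrier in electronic energy above the minimum at the reactant end of the path at ωB97M-V/def2-TZVP//B3LYP-D3(BJ)/def2-SVP in the gas phase, made without this reaction, came out 3.8 kcal/mol too high. What reliability does such a procedure have across the set? Tested on its own members, it carries a mean absolute error of 9.2 kcal/mol for the card's own estimate of the barrier in electronic energy (the median of the other members), each member left out in turn, and for 5% of the members the left-out estimate lies within two kcal/mol of the calculated barrier. What does the molecule's own path say? Between its two end points lies a reaction energy of 15.4 kcal/mol in electronic energy between the minima at the two ends of the path at ωB97M-V/def2-TZVP//B3LYP-D3(BJ)/def2-SVP in the gas phase. The migration of C7 from N2 to O5 passes over a 51.0 kcal/mol barrier in electronic energy above the minimum at the reactant end of the path at ωB97M-V/def2-TZVP//B3LYP-D3(BJ)/def2-SVP in the gas phase.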